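Bonds to make and break: in `COC/[CH:1]=[CH:9]/[CH2:2][O:6][C:7]#[N:5]>>COC[C@H:1]([CH:9]=[CH2:2])[N:5]=[C:7]=[O:6]`, a new bond N5-C1 forms and O6-C2 breaks. Those are the two links that appear or vanish outright; everything else in the reaction is a change of bond order between atoms that stay joined.

The reactant is `COC/C=C/COC#N`, labelled `COC/[CH:1]=[CH:9]/[CH2:2][O:6][C:7]#[N:5]`. Reading it from the left: a methoxy group, a methylene carbon, then C1, joined by a trans double bond to C9. C9 is joined to the methylene carbon C2, C2 carries O6, O6 carries C7, and C7 is triply bonded to N5, which makes a cyano group on oxygen. C1 and C9 hold one hydrogen each, C2 holds two. The methoxymethyl group stands on C1, the alkene carbon at the far end from the oxygen.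

The remaining changes: C9-C1 drops to a single bond, while C2-C9 and C7-O6 each rise to a double bond. N5-C7 is drawn triple in the reactant and double in the product. Going round the reacting atoms: N5, C7, O6, C2, C9, C1, and back to N5, a ring of six atoms at the transition state.

The product is `[CH2:2]=[CH:9][C@@H:1](COC)[N:5]=[C:7]=[O:6]`, an isomer of the reactant. C1 now carries four different groups: a hydrogen, the methoxymethyl group, untouched, the nitrogen of an isocyanate group, and a vinyl group made of C9 and C2, with C2 as its methylene end. That makes C1 a stereocentre. O6 is now the terminal atom of the isocyanate group, with C7 in the middle.

As drawn, this reaction is a [3,3]-sigmatropic rearrangement of an allylic cyanate or thiocyanate to an isocyanate or isothiocyanate; a card of that class is counted over 46 such reactions that we have computed ourselves, each with a path that joins its two ends; all of them vary in the (E) group on the end carbon of the allyl part of the cyanate. Energies are electronic energies at ωB97M-V/def2-TZVP//B3LYP-D3(BJ)/def2-SVP in the gas phase; a barrier counts from the minimum at the reactant end of the path. From 13.1 kcal/mol to 19.0 kcal/mol run the middle eight tenths of the card's barriers; the median of all is 18.0 kcal/mol. As an estimate for a member left out, the median of the others has a mean absolute error of 1.6 kcal/mol; for 76% of the members it lies within two kcal/mol. The card's estimate for this reaction, made without it, comes to 18.0 kcal/mol. Computed for this reaction itself, the barrier is 18.9 kcal/mol. Against the card's middle eight tenths this barrier lies at the span's upper edge. The estimate came out 0.9 kcal/mol too low, a miss smaller than the card's mean error of 1.6 kcal/mol. At the saddle point, N5-C1: between 2.42 Å and 2.59 Å in eight of ten of the card's reactions, 2.49 Å by the card's estimate, 2.48 Å in the calculation; O6-C2: between 2.03 Å and 2.10 Å in eight of ten of the card's reactions, 2.06 Å by the card's estimate, 2.04 Å in the calculation. As judged by how far its bonds have changed, the saddle point is early.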